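The reaction as drawn is `c1cc(cnc1Cl)N1[C@H]2[C@@H](C1)CCN[CH2:8]2.O=C1c2c(cccc2)C([N:3]1[O:1])=O>>Clc1ncc(N2C[C@H]3CCN[CH:8][C@H]32)cc1.c1c2c(ccc1)C(=O)[N:3]([OH:1])C2=O`. In the substrate, a chlorinated pyridine ring is bonded to a ring nitrogen, and a second ring nitrogen, bearing one hydrogen, is bonded to C8. C8 also carries H8 and a further hydrogen, and its remaining neighbour is a ring-fusion carbon that bears the aryl-substituted nitrogen. The phthalimide oxyl has its unpaired electron on O1, which is bonded to N3, and N3 stands between two carbonyl groups. On the right of the arrow, O1 carries the former H8, and C8 has one hydrogen and an unpaired electron. The C8-H8 bond breaks and the H8-O1 bond forms.

In kind, the step is a hydrogen atom transfer to the phthalimide N-oxyl radical.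

The forecaster was given the structures, the bonds that change, the method and the questions, and no number. The forecaster reasoned that the adjacent nitrogen lone pair would stabilise the carbon radical at C8 through three-electron delocalisation, and that this would weaken the C8-H8 bond. The oxygen-hydrogen bond formed should be of similar strength to the one broken, and the step should therefore lie close to thermoneutral. The forecaster argued that charge flow from the amine-bearing fragment to the oxyl should lower the barrier. The forecaster assumed that part of the attraction between the two partners would be lost at the saddle point. From these points the forecaster inferred a value for the electronic barrier. The forecaster judged that the hydrogen should sit near the midpoint in relative terms at the saddle point. The forecaster assumed a carbon-hydrogen bond to be naturally longer than an oxygen-hydrogen bond, and it expected C8-H8 to be the longer of the two distances there.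

The scale is gas-phase electronic energy, from the complex of both partners. OrbMol v2 (a neural network potential) provided both geometries and energies. The potential aims to copy ωB97M-V with def2-TZVPD. Electronic energies were corrected by a small network trained on like steps at the potential's target DFT level.

This step has a 19.2 kcal/mol barrier. The blind forecast of 10.0 kcal/mol for the barrier ended up 9.2 kcal/mol too low. The barrier is counted from a single arrangement and conformer of the partners, and a lower one is not ruled out.

The phthalimide part shows N3-O1 at 1.25 Å at the start of the path, N3-O1 measuring 1.31 Å at the saddle and N3-O1 measuring 1.36 Å at the end of the path. On the carbon side, the reactant has C8-H8 measuring 1.10 Å at the path's start. The saddle point shows C8-H8 at 1.24 Å. The forecast of 1.29 Å for C8-H8 lay 0.05 Å too long.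

On the oxygen side, the product carries an H8-O1 distance of 0.98 Å at the product end of the path. The saddle point shows H8-O1 measuring 1.37 Å. The forecast of 1.21 Å for H8-O1 proved 0.16 Å too short. The guess that C8-H8 would be the longer of the two distances at the saddle point did not hold. Zero-point energy is not part of the electronic energies, and a hydrogen moves in this step. A hydrogen bond that is not drawn joins the former H8 to a nitrogen (one bond from C8) at the end.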